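`COC(=O)C[C:7](=[CH2:3])[CH2:4][S@@:1](C)=[O:9]>>COC(=O)C[C:7]([CH2:3][O:9][S:1]C)=[CH2:4]`

`C[S@@:1]([CH2:4][C:7](c1ncco1)=[CH2:3])=[O:9]>>C[S:1][O:9][CH2:3][C:7](c1ncco1)=[CH2:4]`

The pair shown is made of two reactions of a single class: each time, from left to right as drawn, a [2,3]-sigmatropic rearrangement of an allylic sulfoxide or selenoxide (the Mislow-Evans type).

One group is swapped between the two drawings: the (methoxycarbonyl)methyl member carries a methylene bearing a methyl ester, and the oxazol-2-yl member carries an oxazole ring, joined through the carbon between its nitrogen and oxygen. The rest of the drawing is the same in both members, so one account serves for the two reactions. On the left-hand side stands an allylic sulfoxide, with C3 as a terminal methylene, and with C4 linking C7 to S1, which bears a methyl group and O9. On the right-hand side stands an isomer in which C4 is the terminal methylene and a chain runs from C3 through O9 to S1. The right-hand side has the new C3-O9 bond, and the C4-S1 bond is gone. C3-C7 drops to a single bond, C7-C4 rises to a double bond, and S1-O9 drops to a single bond. The changed group stands on C7 on both sides, an atom whose own bonds change, next to C3 and C4. S1 and O9 are further off. In the (methoxycarbonyl)methyl member the ester carbon lies one carbon away from C7; in the oxazol-2-yl member a ring carbon is bonded to C7 directly.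

Reaction energies are ranked with their signs, the more negative being the lower, and not ranked at 1.0 kcal/mol or less apart; for both members the reaction energy is taken between the reactant and the product, each at its lowest located minimum, right-hand side less left-hand side; what is compared throughout is the electronic reaction energy in the gas phase; the four numbers rest on the structures optimised at B3LYP-D3(BJ)/def2-SVP.

Taken at M06-2X/def2-TZVP, the reaction energy is -0.3 kcal/mol in the (methoxycarbonyl)methyl member's case and 2.1 kcal/mol in the oxazol-2-yl member's; the two differ by 2.4 kcal/mol, with the (methoxycarbonyl)methyl member the lower.

At ωB97M-V/def2-TZVP the (methoxycarbonyl)methyl member shows a reaction energy of 2.1 kcal/mol, the oxazol-2-yl member one of 3.6 kcal/mol; the (methoxycarbonyl)methyl member's reaction energy is the lower of the two, by 1.5 kcal/mol.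

On paper, the oxazol-2-yl member's reaction forwards and the (methoxycarbonyl)methyl member's backwards add up to an exchange, whose energy is the oxazol-2-yl member's reaction energy less the (methoxycarbonyl)methyl member's.

From M06-2X/def2-TZVP to ωB97M-V/def2-TZVP, +2.4 kcal/mol is the shift of the (methoxycarbonyl)methyl member's reaction energy and +1.5 kcal/mol that of the oxazol-2-yl member's: the difference goes from +2.4 kcal/mol to +1.5 kcal/mol, a change of 0.9 kcal/mol.

From 130 reactions of this class 155 pairs were formed and counted: 0.3 kcal/mol is the median size of a difference's change, 1.7 kcal/mol that of a reaction energy's shift; in eight pairs out of ten the change is 0.5 kcal/mol or less; ranking is possible at M06-2X/def2-TZVP for 96 pairs: at ωB97M-V/def2-TZVP the ranking comes out the same in 83, opposite in none, too close to call in 13; this pair is one of the pairs counted for the class.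

For a pair of the class that was not counted, carry the difference at M06-2X/def2-TZVP over unchanged; eight times out of ten the difference at ωB97M-V/def2-TZVP lies within 0.5 kcal/mol of that; of the 96 ranked pairs the ranking survives in 83; a difference changes by 0.3 kcal/mol in the median, a reaction energy on its own shifts by 1.7 kcal/mol: at least twice as much; what is measured is the change of level, not the error of either level.

Carried over unchanged, this pair's difference would be off by 0.9 kcal/mol, outside the 0.5 kcal/mol allowed; the ranking is the same both times: the (methoxycarbonyl)methyl member lies lower at M06-2X/def2-TZVP and at ωB97M-V/def2-TZVP.

How often such an estimate holds was counted on some computed cases of the class; for further cases it may hold less often.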